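`c1coc([C:2]2(c3ncco3)[N:4]=[N:5][CH2:1][S:3]2)n1`

Two oxazole rings sit on C2 of the reactant, each attached through the ring carbon that lies between its oxygen and its nitrogen. C2 itself carries no hydrogen, and its neighbour N4 is one end of a nitrogen-nitrogen double bond. At the other end of that double bond, N5 is attached to C1, a methylene carbon with two hydrogens. S3 bridges C1 and C2 on the remaining side of the ring. The step as drawn is `c1coc([C:2]2(c3ncco3)[N:4]=[N:5][CH2:1][S:3]2)n1>>c1coc([C-:2](c2ncco2)[S+:3]=[CH2:1])n1.[N:4]#[N:5]`. As drawn, from left to right, this step is a loss of dinitrogen from a 2,5-dihydro-1,3,4-thiadiazole to a reactive thiocarbonyl ylide, which goes on to a thiirane in the Barton-Kellogg olefination.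

On the left stands one molecule, a five-membered ring of two carbons, two nitrogens and one sulfur, with no formal charge on any atom. On the right stand two molecules. One is dinitrogen, made of N4 and N5 alone. The other is the ylide, an open chain of C1, S3 and C2 that has lost both nitrogens. Two bonds break: C1-N5 and N4-C2. Both are single bonds of the ring, and with them gone the ring is open. No bond forms between atoms that were apart. C1-S3, single on the left, rises to a double bond, and this gives the ylide its methylene end. N4-N5, double on the left, rises to a triple bond. S3 carries a formal positive charge on the right and C2 a formal negative charge, and the negative carbon is the one bearing the two oxazole rings.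

The geometries, the harmonic frequencies and the energies all come from one level, B3LYP-D3(BJ)/def2-SVP in the gas phase; in this class one molecule becomes two; a reaction energy here is the product side's energy less the reactant side's, taken between the separate, relaxed molecules of the two sides; 298.15 K, every species an ideal gas at 1 atm. This step's reaction energy: -9.5 kcal/mol in electronic energy, -24.4 kcal/mol in free energy; the correction is -14.9 kcal/mol. One molecule ends as two, so vibration has turned into free motion: the entropy term alone comes to -12.2 kcal/mol; beside the entropy term stands -2.7 kcal/mol of zero-point energy and thermal enthalpy. For the 8,144 computed steps of whatever class in which one molecule becomes two, the largest with 24 non-hydrogen atoms, the median of the corrections is -15.1 kcal/mol and four in five fall between -17.1 kcal/mol and -13.3 kcal/mol; so a step of no known class is estimated by its electronic reaction energy less 15.1 kcal/mol, with 2.0 kcal/mol as the margin. That margin comes from the steps counted, most of which lose a small molecule, and does not hold for every class: many steps that split a molecule take off about 18 kcal/mol. Narrowed to this class (31 counted steps) the median correction is -15.2 kcal/mol and four in five fall between -16.4 kcal/mol and -14.6 kcal/mol; this step's own correction lies inside that range. To estimate the reaction energy in free energy of a further step of this class, take 15.2 kcal/mol off its electronic reaction energy and allow 1.2 kcal/mol, that range's farthest reach from its median; neither margin says how accurate a reaction energy is at this level: each measures the spread of the correction. On this step, by the count of molecules alone, -9.5 kcal/mol less 15.1 kcal/mol gives -24.6 kcal/mol, 0.2 kcal/mol from the computed -24.4 kcal/mol: inside the count's margin of 2.0 kcal/mol. The class's rule, worked likewise: -9.5 kcal/mol less 15.2 kcal/mol gives -24.7 kcal/mol, 0.3 kcal/mol from the computed -24.4 kcal/mol, inside the class's margin of 1.2 kcal/mol; of the two the rule by the count of molecules lands nearer.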